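`Br[C:5]([CH:1]=[CH2:9])=[CH2:7].C[CH:2]=[O:6]`

The diene `[CH2:9]=[CH:1][C:5](=[CH2:7])Br` carries its bromine on C5, an atom next to the reacting end C7. The aldehyde brings C2 and O6. Two new bonds, C7-C2 and C9-O6, close a ring of six atoms, and the whole change for the methyl member reads `Br[C:5]([CH:1]=[CH2:9])=[CH2:7].C[CH:2]=[O:6]>>C[C@H:2]1[CH2:7][C:5](Br)=[CH:1][CH2:9][O:6]1`.

What is changed from one member to the other? Only the group on C2, an atom that itself gets a new bond: a methyl group in `CC=O`, a trifluoromethyl group in `O=CC(F)(F)F`. The diene stays as it is.

What would one expect from the structures alone? The forecaster reasoned that the barrier would depend on how electrophilic the group makes C2. It thought that the methyl group would act as a mild donor and leave the aldehyde sluggish. It reasoned that the trifluoromethyl group would pull density from the carbonyl, so that the carbon-carbon contact should develop at less cost. The forecaster judged the two groups alike in size, probably mistakenly, as trifluoromethyl is bulkier than methyl, and expected the trifluoromethyl member to have the lower barrier by a clear margin.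

A convention comes before any energy: what follows is electronic energy at ωB97M-V/def2-TZVP on geometries from B3LYP-D3(BJ)/def2-SVP in the gas phase wherever nothing else is named, with each barrier counted from the separated molecules. On the order of the two barriers, the blind forecast that the trifluoromethyl member would have the lower barrier holds: the barrier in electronic energy above the separated molecules at ωB97M-V/def2-TZVP//B3LYP-D3(BJ)/def2-SVP in the gas phase for the methyl member, 25.5 kcal/mol, is higher than that for the trifluoromethyl member, 17.3 kcal/mol. As for the size of the difference, the barrier in electronic energy above the separated molecules at ωB97M-V/def2-TZVP//B3LYP-D3(BJ)/def2-SVP in the gas phase of the trifluoromethyl member lies 8.2 kcal/mol below that of the methyl member. The blind forecast of 7.0 kcal/mol for the gap by which the trifluoromethyl member would lie below the other, both barriers taken in electronic energy above the separated molecules at ωB97M-V/def2-TZVP//B3LYP-D3(BJ)/def2-SVP in the gas phase, came out 1.2 kcal/mol too small, which counts as a hit.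

How does the bond at the changed atom look at each saddle point? In the optimised structures, C7-C2 at the transition state of the methyl member, 2.05 Å, is longer than that bond at the transition state of the trifluoromethyl member, 2.01 Å.

And the bond at the oxygen end? There, C9-O6 at the transition state of the trifluoromethyl member, 2.17 Å, is longer than that bond at the transition state of the methyl member, 2.02 Å.

How far have the bonds come? For what follows, charges are IAO charges and bond orders are Wiberg bond orders in the IAO basis, at B3LYP-D3(BJ)/def2-SVP. Within one member, C7-C2 is further along than C9-O6 at the transition state of the trifluoromethyl member. Along the path, the transition state of the methyl member is central, while the transition state of the trifluoromethyl member is early.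

Where does the charge sit? At the substituted carbon, the charge on C2 at the transition state of the methyl member, 0.18 e, is more positive than that at the transition state of the trifluoromethyl member, 0.12 e. On the other reacting atoms, the two members are about the same in the charge on C7, the charge on C9 and the charge on O6, all at the transition state.

Where does each step end? According to the calculation, the reaction energy in electronic energy between the separate, relaxed molecules of the two sides at ωB97M-V/def2-TZVP//B3LYP-D3(BJ)/def2-SVP in the gas phase for the methyl member, -28.6 kcal/mol, is higher than that for the trifluoromethyl member, -36.6 kcal/mol.

Which distance at the transition state goes with the lower barrier here?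

In this pair the lower barrier in electronic energy above the separated molecules at ωB97M-V/def2-TZVP//B3LYP-D3(BJ)/def2-SVP in the gas phase goes with the longer C9-O6 distance at the transition state.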